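I start with what is drawn. Here is the step: `Cc1ccc[n:9]c1.C/C=C/[CH2:3][Cl:6]>>C/C=C/[CH2:3][n+:9]1cccc(C)c1.[Cl-:6]`. N9 sits in a six-membered ring, with a carbon on each side, and carries no group of its own. One ring carbon lies between N9 and the ring carbon that bears a methyl group. C3 is a methylene carbon. It carries Cl6, and on its other side stands a carbon-carbon double bond with a methyl group at its other end. Both partners on the left are neutral. On the right, N9 carries a positive charge and Cl6 stands alone as chloride. So N9-C3 forms and C3-Cl6 breaks. I commit to that.

As drawn, from left to right, this step is a Menshutkin-type alkylation of an azine at nitrogen by an alkyl halide.

Now I ask how high the climb is. The forecaster reasoned that the ring methyl group would make N9 a slightly better nucleophile. It expected that group to stay clear of N9. The forecaster expected the double bond next to C3 to conjugate with the reacting carbon and ease the substitution. Chloride should be a good leaving group. The forecaster thought that solvation of the emerging anion would ease the bond cleavage further. It expected a barrier toward the lower end of its range for substitutions of this kind.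

The end of the step should depend on the ions. The forecaster reasoned that making ions from neutral molecules would cost energy without solvation. It concluded that ion solvation should leave the products beneath the separated reactants.

I fix the terms now: barriers are counted from the separated molecules; unless something else is named they are given in electronic energy, in a conductor-like polarizable continuum model of acetonitrile, at ωB97M-V/def2-TZVP//B3LYP-D3(BJ)/ma-def2-SVP (with p functions on hydrogen); the geometries were optimised in that medium too.

The calculation gives a barrier in electronic energy above the separated molecules at ωB97M-V/def2-TZVP//B3LYP-D3(BJ)/ma-def2-SVP (with p functions on hydrogen) in a conductor-like polarizable continuum model of acetonitrile that comes to 15.3 kcal/mol.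

For the climb, the blind forecast of 20.0 kcal/mol for the barrier in electronic energy above the separated molecules at ωB97M-V/def2-TZVP//B3LYP-D3(BJ)/ma-def2-SVP (with p functions on hydrogen) in a conductor-like polarizable continuum model of acetonitrile came out 4.7 kcal/mol too high.

Next I keep the geometries and change only the method of the energy.

Keeping the structures of the saddle point and of the minima on both sides as B3LYP-D3(BJ)/ma-def2-SVP (with p functions on hydrogen) gave them, the barrier in electronic energy above the separated molecules in a conductor-like polarizable continuum model of acetonitrile is 5.9 kcal/mol at B3LYP-D3(BJ)/ma-def2-SVP (with p functions on hydrogen), 16.6 kcal/mol at M06-2X/def2-TZVP, 13.2 kcal/mol at PBE0-D3(BJ)/def2-TZVP, 14.8 kcal/mol at ωB97X-D/def2-TZVP and 15.3 kcal/mol at ωB97M-V/def2-TZVP.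

I am done with the climb. Now I go to where the step leads.

The path has a -24.8 kcal/mol reaction energy in electronic energy between the minima at the two ends of the path at B3LYP-D3(BJ)/ma-def2-SVP (with p functions on hydrogen) in a conductor-like polarizable continuum model of acetonitrile.

It also has a -17.4 kcal/mol reaction energy in electronic energy between the minima at the two ends of the path at ωB97M-V/def2-TZVP//B3LYP-D3(BJ)/ma-def2-SVP (with p functions on hydrogen) in a conductor-like polarizable continuum model of acetonitrile.

The step has a -12.9 kcal/mol reaction energy in electronic energy between the separate, relaxed molecules of the two sides at ωB97M-V/def2-TZVP//B3LYP-D3(BJ)/ma-def2-SVP (with p functions on hydrogen) in a conductor-like polarizable continuum model of acetonitrile.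

The blind forecast of -5.0 kcal/mol for the reaction energy in electronic energy between the separate, relaxed molecules of the two sides at ωB97M-V/def2-TZVP//B3LYP-D3(BJ)/ma-def2-SVP (with p functions on hydrogen) in a conductor-like polarizable continuum model of acetonitrile came out 7.9 kcal/mol too high.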